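Faced with `O=[CH:7]O.N[NH:8]N>>[H][H].N[N:8](N)[C:7](=O)O`, the forecaster thought of a single motion through an arrangement of four reacting atoms. Partner A is `O=[CH:7]O`, which bears H7 and C7, and partner B is `N[NH:8]N`, which bears H8 and N8. As drawn, the carbon C7 carries H7, a hydroxyl group and a carbonyl oxygen, and the central nitrogen N8 carries H8 and two amino groups. On the right of the arrow stand dihydrogen, made from H7 and H8, and a molecule in which N8 is joined to C7. H8-H7 forms and N8-C7 forms, while C7-H7 breaks and N8-H8 breaks.

The forecaster reasoned that this arrangement should be costly. The forecaster argued that the two hydrogens would have to approach each other while their old bonds would already be much weakened and the bond between them would still be unformed. The forecaster expected a further cost at carbon, since the new bond to C7 would have to develop at an angle poor for overlap. The electronics should help a little. The forecaster pictured H7 as somewhat hydridic and H8 as protic. It reasoned that the hydrogen transfer would therefore have some proton-to-hydride character. The forecaster also expected N8 to be nucleophilic enough and C7 electrophilic enough for the nitrogen-carbon bond to begin to polarize the transition state. The forecaster concluded with a figure for the barrier. Both C7-H7 and N8-H8 were expected to be clearly stretched at the saddle point. The forecaster inferred that a synchronous geometry with four centers would put the transition state near the middle of the path.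

Three matters can now be put to the calculation: the lengths, the position along the path and the barrier. In the calculation, the path has a single stage, and the saddle point carries a single imaginary frequency of 1789i cm-1. On the carbon side of the ring, the path starts with C7-H7 at 1.11 Å at the reactant end of the path and arrives at C7-H7 at 1.65 Å at the transition state. The forecast of 1.45 Å for C7-H7 is 0.20 Å shorter than the calculated value. On the nitrogen side, the path starts with N8-H8 at 1.02 Å at the reactant end of the path and arrives at N8-H8 at 1.25 Å at the transition state. The forecast of 1.35 Å for N8-H8 is 0.10 Å longer than the calculated value and counts as a hit. For the two bonds under construction, the optimised saddle point has H8-H7 at 1.11 Å and N8-C7 at 1.58 Å. Next come H8-H7 at 0.76 Å at the product end of the path and N8-C7 at 1.37 Å. Turning to the motion at the saddle point, of the stretching of the four forming and breaking bonds in the imaginary mode, H8-H7 makes up 56%, while of the stretching of the four forming and breaking bonds in the imaginary mode, N8-C7 makes up 0%.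

The charges are IAO charges and the bond orders are of Wiberg's kind, in the IAO basis, at B3LYP-D3(BJ)/def2-SVP. How far have the four bonds come at the saddle point? The bond order of H8-H7 at the transition state, 0.33, is smaller than that of N8-C7, 0.77, and the bond order of N8-H8 at the transition state, 0.47, is larger than that of C7-H7, 0.32. N8-C7 has made 66% of its change in bond order at the transition state, and C7-H7 has made 64% of its change in bond order. H8-H7 has made 33% of its change in bond order, and N8-H8 has made 48% of its change in bond order. The four forming and breaking bonds have made 53% of their change in bond order on average, and the structure has a synchronicity of 0.85 at the transition state. The blind forecast that the transition state would be central holds: this is a central transition state.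

What passes between the partners on the way there? Partner B has given up 0.34 e of charge at the transition state, and partner A has taken up 0.34 e of charge at the transition state. On the orbital side, the gap from the HOMO of partner B to the LUMO of partner A at B3LYP-D3(BJ)/def2-SVP, 6.3 eV, is smaller than the gap from the HOMO of partner A to the LUMO of partner B at B3LYP-D3(BJ)/def2-SVP, 9.3 eV.

The remaining question is the height of the climb. The level is ωB97M-V/def2-TZVP//B3LYP-D3(BJ)/def2-SVP in the gas phase and the energies are given in electronic energy, unless something else is named; a barrier is counted from the complex of the two partners. The electronic distortion energy of partner A at B3LYP-D3(BJ)/def2-SVP in the gas phase, 67.0 kcal/mol, is larger than that of partner B, 39.6 kcal/mol. The two distorted partners then have an electronic interaction energy of -47.2 kcal/mol between the two distorted partners at the transition state at B3LYP-D3(BJ)/def2-SVP in the gas phase. With the saddle point and the minima on both sides kept as optimised at B3LYP-D3(BJ)/def2-SVP, the barrier in electronic energy above the complex of the two partners in the gas phase comes to 75.1 kcal/mol at B3LYP-D3(BJ)/def2-SVP, 77.9 kcal/mol at M06-2X/def2-TZVP and 77.2 kcal/mol at ωB97M-V/def2-TZVP. The blind forecast of 58.0 kcal/mol for the barrier in electronic energy above the complex of the two partners at ωB97M-V/def2-TZVP//B3LYP-D3(BJ)/def2-SVP in the gas phase lies 19.2 kcal/mol under the calculated value.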